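Start with the drawing and look at what sits on the reacting atoms: `CC(=O)C[N:1]1CCCC1.C[CH2:8][F:5]>>CC(=O)C[N+:1]1([CH2:8]C)CCCC1.[F-:5]`. N1 carries a methylene group, and that methylene group carries a ketone carbonyl. The other two bonds of N1 belong to a ring. That ring has five members. C8 is a methylene carbon that carries a methyl group and F5. The step drawn here, read from left to right, is a Menshutkin reaction (an amine with an alkyl halide). What has to change? N1-C8 forms and C8-F5 breaks. In the drawn product N1 bears a positive formal charge, and F5 stands apart as a free fluoride anion.

What would you expect from these structures alone? The forecaster reasoned that the ketone would draw electron density away from the lone pair on N1. The forecaster thought that fluoride would be a poor leaving group, since the carbon-fluorine bond should be strong. The forecaster concluded that both features would add to the barrier. The forecaster argued that a poor leaving group would give a late transition state. The forecaster reasoned that C8 would have to take up electron density from N1 before F5 could leave, so N1-C8 should lead C8-F5. Both bond changes were expected to pass through one transition state, in a single stage.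

Now the calculation. The level is B3LYP-D3(BJ)/ma-def2-SVP (with p functions on hydrogen) in a conductor-like polarizable continuum model of acetonitrile and the energies are given in electronic energy, unless something else is named; a barrier is counted from the complex of the two partners; the geometries were optimised in that medium too. By bond order is meant the Wiberg bond order in the IAO basis, by charge the IAO charge.

Where does the transition state lie? The transition state comes at 47% of the stretch of the path in which the bonds change. Look at the atoms N1, C8 and F5 at this point: at 47% of the stretch of the path in which the bonds change the electronic energy at B3LYP-D3(BJ)/ma-def2-SVP (with p functions on hydrogen) in a conductor-like polarizable continuum model of acetonitrile is 22.3 kcal/mol above the complex of the two partners, with N1-C8 at 2.14 Å (bond order 0.37), C8-F5 at 1.93 Å (0.36). On its position: the blind forecast that the transition state would be late does not hold: the two forming and breaking bonds have made 49% of their change in bond order at the transition state, on average: by that measure (under 40% early, over 60% late) it is central; where it lies on the way, in per cent of the stretch, is another measure.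

Do the two bonds change together or one after the other? The blind forecast that N1-C8 would change before C8-F5 along the path has the numbers leaning against it: they put C8-F5 ahead in bond order at the transition state, though not by enough on every measure for a firm call.

How high is the climb? One value is a 28.5 kcal/mol barrier in electronic energy above the complex of the two partners at ωB97M-V/def2-TZVP//B3LYP-D3(BJ)/ma-def2-SVP (with p functions on hydrogen) in a conductor-like polarizable continuum model of acetonitrile. The other is a 22.3 kcal/mol barrier in electronic energy above the complex of the two partners at B3LYP-D3(BJ)/ma-def2-SVP (with p functions on hydrogen) in a conductor-like polarizable continuum model of acetonitrile. The blind forecast of 33.0 kcal/mol for the barrier in electronic energy above the complex of the two partners at B3LYP-D3(BJ)/ma-def2-SVP (with p functions on hydrogen) in a conductor-like polarizable continuum model of acetonitrile lies 10.7 kcal/mol over the calculated value.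

And the shape of the path as a whole? The blind forecast that the path would run in one stage holds: the path runs in one stage.

Now keep your eye on N1-C8 and C8-F5 once more: at 75% of the stretch of the path in which the bonds change the electronic energy at B3LYP-D3(BJ)/ma-def2-SVP (with p functions on hydrogen) in a conductor-like polarizable continuum model of acetonitrile is 15.2 kcal/mol above the complex of the two partners, with N1-C8 at 1.87 Å (bond order 0.66), C8-F5 at 2.22 Å (0.12). The point at 75% of that stretch is not the path's end: its energy stands 23.2 kcal/mol above the minimum at the product end of the path. The calculation gives a reaction energy of -8.0 kcal/mol in electronic energy between the minima at the two ends of the path at B3LYP-D3(BJ)/ma-def2-SVP (with p functions on hydrogen) in a conductor-like polarizable continuum model of acetonitrile.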